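Let me look at what is drawn. The two reactants are `CC(C)(C)[C:5]1=[C:2](c2ccco2)[C:3](=[O:9])[C:10](=[O:6])[O:7]1` and `CC[C:2]1=[C:5](C(C)(C)C)[O:7][C:10](=[O:6])[C:3]1=[O:9]`. Each is a five-membered ring of O7, C10, C3, C2 and C5. C10 carries O6, C3 carries O9, and C5 carries a tert-butyl group in both. C2 carries the group that differs: a 2-furyl ring in one member, an ethyl chain in the other. That is the one change.

Now the bonds. O7-C10 breaks. C10-C3 breaks. C10 leaves with O6 as carbon monoxide. C2-C5 drops to a single bond, C3-C2 rises to a double bond, O7-C5 rises to a double bond, and C10-O6 rises to a triple bond. The varied group stands on neither breaking bond. It stands on C2, and C2 is next to C3, an atom that loses a bond.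

The forecaster reasoned that C2 changes its electronic character most along the path. It thought that a ring on C2 could follow this reorganization with its pi system. It expected an ethyl chain to offer only weak help. The forecaster concluded that the 2-furyl member would have the lower barrier. The forecaster guessed a figure for the gap by which that member would lie below the other.

I need one footing for the energies: energies are given in electronic energy at ωB97M-V/def2-TZVP//B3LYP-D3(BJ)/def2-SVP in the gas phase, unless something else is named, and a barrier is counted from the reactant at its lowest located minimum. The blind forecast that the 2-furyl member would have the lower barrier holds: the barrier in electronic energy above the reactant at its lowest located minimum at ωB97M-V/def2-TZVP//B3LYP-D3(BJ)/def2-SVP in the gas phase for the ethyl member, 35.0 kcal/mol, is higher than that for the 2-furyl member, 31.5 kcal/mol. Now the size: the blind forecast of 2.0 kcal/mol for the gap by which the 2-furyl member would lie below the other, both barriers taken in electronic energy above the reactant at its lowest located minimum at ωB97M-V/def2-TZVP//B3LYP-D3(BJ)/def2-SVP in the gas phase, came out 1.5 kcal/mol too small, which counts as a hit. Stepping from the 2-furyl member to the ethyl member, I note that the barrier in electronic energy above the reactant at its lowest located minimum at ωB97M-V/def2-TZVP//B3LYP-D3(BJ)/def2-SVP in the gas phase of the ethyl member lies 3.5 kcal/mol above that of the 2-furyl member.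

Now I open each transition state. I will read distances and charges, and I fix the terms for them: bond orders are Wiberg bond orders in the IAO basis and charges are IAO charges, at B3LYP-D3(BJ)/def2-SVP. The group stands on C2. C3 is its neighbour. The bond on C3 that breaks is C10-C3, and I take it up now. The 2-furyl member has C10-C3 measuring 2.15 Å at the transition state of the 2-furyl member. The ethyl member has C10-C3 measuring 2.18 Å at the transition state of the ethyl member.

The other breaking bond is O7-C10, and the charges come with it: the two members are about the same in the O7-C10 distance, the charge on O7, the charge on C10 and the charge on C3, all at the transition state. My next question is where the saddle point stands on the path: the transition state is late in both members. I go on to the end of the step: the reaction energy in electronic energy between the separate, relaxed molecules of the two sides at ωB97M-V/def2-TZVP//B3LYP-D3(BJ)/def2-SVP in the gas phase for the 2-furyl member, 16.0 kcal/mol, and that for the ethyl member, 15.7 kcal/mol, are about the same. I end with the two barriers again, and here the barrier in electronic energy above the reactant at its lowest located minimum at B3LYP-D3(BJ)/def2-SVP in the gas phase for the 2-furyl member, 34.8 kcal/mol, and that for the ethyl member, 35.5 kcal/mol, are about the same.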